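Groups on or next to the reacting atoms, read straight off the drawing: `O=c1o[cH:2][cH:1][cH:5][c:4]1C(F)(F)F.FC(F)[C:3]#[CH:8]>>O=C1O[C@H:2]2[CH:1]=[CH:5][C@:4]1(C(F)(F)F)[C:3](C(F)F)=[CH:8]2`. The step drawn here, read from left to right, is a Diels-Alder reaction of a 2-pyrone with an alkyne.

On the left stands a six-membered ring of five carbons and one oxygen, a cyclic ester. Note the ends of its reacting stretch: C4 carries the trifluoromethyl group and has the ring's carbonyl carbon next door, while C2 carries one hydrogen and has the ring oxygen next door. In the drawing, C2 is double-bonded to C1 and C4 to C5, with a single bond between C1 and C5. The partner is a terminal alkyne: C3 carries the difluoromethyl group, C8 carries one hydrogen, and the triple bond runs between them.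

On the right stands one molecule, a bridged bicycle. C2 and C4 are its bridgeheads, and three bridges of two atoms each run between them: the ring oxygen with the carbonyl carbon, C1 with C5, and C8 with C3. Two bonds form. C4-C3 joins the carbon bearing the trifluoromethyl group to the one bearing the difluoromethyl group, and C2-C8 joins the carbon next to the ring oxygen to the alkyne's terminal carbon. No pair of atoms comes apart as drawn; the bonds already there change their order instead. C3-C8 goes from a triple bond to a double bond. C1-C2 drops to a single bond, and so does C4-C5. C5-C1 rises to a double bond. On the product side, C2 and C4 are drawn as stereocentres.

Each reaction energy is the difference between the separate, relaxed molecules of the two sides: what the product side has, less what the reactant side has; throughout this class two molecules become one; the geometries, the harmonic frequencies and the energies all come from one level, B3LYP-D3(BJ)/def2-SVP in the gas phase; free energies are for ideal gases at 298.15 K, each species at 1 atm. This step's reaction energy: -40.4 kcal/mol in electronic energy, -22.0 kcal/mol in free energy; the correction is +18.4 kcal/mol. The entropy term alone comes to +15.7 kcal/mol: the product is one molecule where two moved and turned freely, and that motion is now vibration; beside the entropy term stands +2.7 kcal/mol of zero-point energy and thermal enthalpy. Over all 22,021 computed steps in which two molecules become one, whatever their class, none larger than 28 non-hydrogen atoms, the corrections have their median at +18.1 kcal/mol; +16.1 kcal/mol to +19.7 kcal/mol holds four in five; for a step whose class is not counted, that gives: electronic reaction energy plus 18.1 kcal/mol, margin 2.0 kcal/mol. That margin comes from the classes counted, most of them cycloadditions, and does not hold for every class: many steps that join two molecules add only about 15 kcal/mol. Narrowed to this class (389 counted steps) the median correction is +18.1 kcal/mol and four in five fall between +16.6 kcal/mol and +18.9 kcal/mol; the step told here stands inside that range. With the class known, add 18.1 kcal/mol to a further step's electronic reaction energy to get the one in free energy, with a margin of 1.5 kcal/mol, that range's farthest reach from its median; it is the correction's spread that the margin measures: how accurate the reaction energy is at this level is another matter. Here the rule by the count of molecules yields -22.3 kcal/mol and the calculation -22.0 kcal/mol: a gap of 0.3 kcal/mol, inside that rule's margin of 2.0 kcal/mol. With the class's median instead, -40.4 kcal/mol plus 18.1 kcal/mol makes -22.3 kcal/mol, 0.3 kcal/mol away from the computed -22.0 kcal/mol, inside the class's margin of 1.5 kcal/mol; here the two rules come equally near.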